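What could the forecaster see? The two structures, the bonds that change, the level and the medium. What could it not see? Any number of the calculation. I start from the same place, with the step as drawn: `C[C:5](C)=[S+:1][O-:7].COc1cccc([C:2]#[CH:3])c1>>COc1cccc([C:2]2=[CH:3][O:7][S:1][C:5]2(C)C)c1`

The step drawn here, read from left to right, is a 1,3-dipolar cycloaddition of a sulfine (a thiocarbonyl oxide) to an alkyne.

Partner A is `C[C:5](C)=[S+:1][O-:7]`, which bears S1, C5 and O7, and partner B is `[CH:3]#[C:2]c1cccc(OC)c1`, which bears C2 and C3.

I read the drawing before anything else. S1 sits between C5 and O7. C5 bears two methyl groups. C2 bears the aryl ring with its methoxy group. C3 is the terminal carbon and carries one hydrogen. Two bonds form: C5-C2 and O7-C3. The product holds a five-membered ring. C5-S1 drops to a single bond. C2-C3 is triple on the left of the arrow and double on the right.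

Now the forecast. The forecaster reasoned that a substituted C5 meeting a substituted C2 would keep C5-C2 long at the transition state. It reasoned that the small terminal C3 would let O7-C3 tighten further. The forecaster expected O7-C3 to be the shorter of the two forming distances. The forecaster judged that an alkyne would be a reluctant partner because its triple bond would have to bend. It reasoned that joining two molecules would add a free-energy penalty to the electronic barrier. The forecaster pictured both new bonds partly formed and the alkyne starting to bend. It expected a transition state in the central region.

I go to the saddle point. It has a single imaginary frequency of 466i cm-1. Along the path the bonds change in one stage. C5-C2 makes up 37% of the stretching of the two forming bonds in the imaginary mode, while O7-C3 makes up 63% of the stretching of the two forming bonds in the imaginary mode.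

I take the carbon end of the ring now. The optimised structure has C5-C2 at 2.46 Å at the transition state. The forecast of 2.30 Å for C5-C2 is 0.16 Å shorter than the calculated value.

I move to the oxygen end. Here the calculation has O7-C3 at 1.90 Å. The forecast of 2.05 Å for O7-C3 is 0.15 Å longer than the calculated value and counts as a hit.

For scale, I note the finished ring, with C5-C2 at 1.53 Å at the product end of the path and O7-C3 at 1.35 Å.

How far have the bonds come? Charges are IAO charges and bond orders are Wiberg bond orders in the IAO basis, at B3LYP-D3(BJ)/def2-SVP. On the two new bonds the saddle point carries a C5-C2 bond order of 0.25 at the transition state and an O7-C3 bond order of 0.43. The bonds already present carry a C5-S1 bond order of 1.33, a C2-C3 bond order of 2.38 and an S1-O7 bond order of 1.08. C5-C2 has made 26% of its change in bond order, and O7-C3 has made 39% of its change in bond order. On average the two forming bonds stand at 32% of their change in bond order. The blind forecast that the transition state would be central does not hold: this is an early transition state.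

Energy comes next. Barriers are counted from the separated molecules; unless something else is named they are given in free energy (harmonic, 1 M), in the gas phase, at ωB97M-V/def2-TZVP//B3LYP-D3(BJ)/def2-SVP. I split the saddle point into its two partners. The 14.4 kcal/mol of electronic energy to distort partner A, the 10.6 kcal/mol of electronic energy to distort partner B and the electronic interaction energy of -12.8 kcal/mol between them add up to the barrier of 12.2 kcal/mol in electronic energy above the separated molecules at B3LYP-D3(BJ)/def2-SVP in the gas phase.

Which orbital pair lies closer? The gap from the HOMO of partner A to the LUMO of partner B at B3LYP-D3(BJ)/def2-SVP, 5.3 eV, is larger than the gap from the HOMO of partner B to the LUMO of partner A at B3LYP-D3(BJ)/def2-SVP, 4.4 eV.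

Does charge pass between the partners? Partner A has given up 0.04 e of charge at the transition state, and partner B has taken up 0.04 e of charge at the transition state.

Then the whole step, end to end. Across it I get a -28.7 kcal/mol reaction energy in free energy (harmonic, 1 M) between the separate, relaxed molecules of the two sides at ωB97M-V/def2-TZVP//B3LYP-D3(BJ)/def2-SVP in the gas phase.

Last, the barrier itself. On the geometries optimised at B3LYP-D3(BJ)/def2-SVP, the saddle point's and those of the minima on both sides, the barrier in free energy (harmonic, 1 M) above the separated molecules in the gas phase comes to 24.5 kcal/mol at B3LYP-D3(BJ)/def2-SVP, 29.7 kcal/mol at M06-2X/6-311+G(d,p), 31.9 kcal/mol at PBE0-D3(BJ)/def2-TZVP, 38.2 kcal/mol at ωB97X-D/def2-TZVP and 35.6 kcal/mol at ωB97M-V/def2-TZVP. The blind forecast of 26.0 kcal/mol for the barrier in free energy (harmonic, 1 M) above the separated molecules at ωB97M-V/def2-TZVP//B3LYP-D3(BJ)/def2-SVP in the gas phase lies 9.6 kcal/mol under the calculated value.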